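`O[CH2:6][OH:9].C[C:8](O)=[O:2]`

First thought on seeing the two structures: the forecaster reasoned that the oxygens on C6 should push H6 off as a hydride-like hydrogen.

I stop there and read the drawing before going further. Partner A is `O[CH2:6][OH:9]`, which bears H6, C6, H9 and O9, and partner B is `C[C:8](=[O:2])O`, which bears O2 and C8. Both molecules are neutral as drawn. C6 holds two hydrogens and two oxygens, and H6 is one of those hydrogens. C8 holds a methyl group, a hydroxyl group and O2. H6 travels from C6 to C8. H9 travels from O9 to O2. The C6-H6 bond breaks and the O9-H9 bond breaks. H6-C8 forms and H9-O2 forms. C6-O9 rises to a double bond. C8-O2 drops to a single bond. That makes two bonds formed and two broken, all in the one step. The reacting atoms H6, C6, O9, H9, O2 and C8 form a ring of six atoms at the transition state. All six changing bonds lie on that ring. Six atoms, six bonds, one ring: I commit to that count and go on.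

Back to the forecast, which I keep apart from anything computed. The forecaster reasoned that the trouble should lie at C8. It reasoned that the carbonyl of an acid should be a poor hydride acceptor. Its own hydroxyl group should already feed electrons into it, and the methyl group should add a little more. The forecaster concluded that the barrier should be high. The forecaster expected a weakly driven step that would trade a stabilised acid carbonyl for a less stabilised hydrate. The forecaster reasoned that such a step should have a late transition state. The forecaster pictured C6-H6 already well stretched at that point. It expected the new H6-C8 bond to be shorter than the breaking C6-H6.

Now I turn to the calculation, one question at a time. The saddle point needs checking before anything else. The calculation finds a single imaginary frequency of 1493i cm-1.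

I take the lengths before any energy. They are the plainest thing to check. I begin with the new bond to H6. The optimised structure has an H6-C8 distance of 1.39 Å at the transition state. The forecast of 1.33 Å for H6-C8 was 0.06 Å too short, which counts as a hit.

Next comes the bond that H6 is leaving. The path opens with a C6-H6 distance of 1.11 Å at the reactant end of the path, and the saddle point carries a C6-H6 distance of 1.35 Å at the transition state. On that distance, the forecast of 1.40 Å for C6-H6 was 0.05 Å too long, which counts as a hit.

Now H9. The saddle point holds it with an O9-H9 distance of 1.25 Å and an H9-O2 distance of 1.16 Å.

I want electrons as well as distances. Charges are IAO charges and bond orders are Wiberg bond orders in the IAO basis, at B3LYP-D3(BJ)/def2-SVP. The carbon side of the ring carries C6-H6 with a bond order of 0.48 at the transition state and H6-C8 with a bond order of 0.42. Around H9 I find O9-H9 with a bond order of 0.39 and H9-O2 with a bond order of 0.48. The two carbon-oxygen bonds of the ring carry C6-O9 with a bond order of 1.34 and C8-O2 with a bond order of 1.27.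

How far has each pair come? C6-H6 and H6-C8 are about equally far along at the transition state. H9-O2 and O9-H9 are about equally far along at the transition state. The four forming and breaking bonds have made 50% of their change in bond order on average at the transition state. The blind forecast that the transition state would be late does not hold: this is a central transition state.

What does the path do between its ends? Along the path the bonds change in one stage.

Does charge move between the two molecules? Partner A has given up 0.15 e of charge at the transition state, and partner B has taken up 0.15 e of charge at the transition state. I look at the orbitals next. The gap from the HOMO of partner B to the LUMO of partner A at B3LYP-D3(BJ)/def2-SVP, 8.5 eV, is larger than the gap from the HOMO of partner A to the LUMO of partner B at B3LYP-D3(BJ)/def2-SVP, 8.1 eV.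

Energies come last. Energies are given in electronic energy at ωB97M-V/def2-TZVP//B3LYP-D3(BJ)/def2-SVP in the gas phase, unless something else is named, and a barrier is counted from the complex of the two partners. Bending each molecule into its saddle-point shape has a price. Partner A carries an electronic distortion energy of partner A of 58.4 kcal/mol at B3LYP-D3(BJ)/def2-SVP in the gas phase. Partner B carries an electronic distortion energy of partner B of 20.3 kcal/mol at B3LYP-D3(BJ)/def2-SVP in the gas phase. Against those prices stands an electronic interaction energy of -50.5 kcal/mol between the two distorted partners at the transition state at B3LYP-D3(BJ)/def2-SVP in the gas phase.

Across the whole step I write down a reaction energy of 12.4 kcal/mol in electronic energy between the minima at the two ends of the path at ωB97M-V/def2-TZVP//B3LYP-D3(BJ)/def2-SVP in the gas phase.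

One question remains: how high is the saddle point? With the saddle point and the minima on both sides kept as optimised at B3LYP-D3(BJ)/def2-SVP, the barrier in electronic energy above the complex of the two partners in the gas phase comes to 45.2 kcal/mol at B3LYP-D3(BJ)/def2-SVP, 47.2 kcal/mol at M06-2X/def2-TZVP and 48.5 kcal/mol at ωB97M-V/def2-TZVP. The blind forecast of 42.0 kcal/mol for the barrier in electronic energy above the complex of the two partners at ωB97M-V/def2-TZVP//B3LYP-D3(BJ)/def2-SVP in the gas phase was 6.5 kcal/mol too low.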